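`C/[N:3]=[CH:2]/[C:7]([N+](=O)[O-])=[CH:5]\[O:9][C:4](C)=O>>C[N:3](/[CH:2]=[C:7](/[N+](=O)[O-])[CH:5]=[O:9])[C:4](C)=O`

`C/[N:3]=[CH:2]/[C:7](Cl)=[CH:5]\[O:9][C:4](C)=O>>C[N:3](/[CH:2]=[C:7](/Cl)[CH:5]=[O:9])[C:4](C)=O`

The two reactions drawn here belong to one class: read from left to right, each is a 1,5-shift of an acyl group from oxygen to nitrogen.

Same in both, the nitro member and the chloro member: an open chain running N3, C2, C7, C5, O9. N3 carries a methyl group and is double-bonded to C2, which makes that end an imine. C7 is double-bonded to C5, and O9 on C5 carries an acetyl group through its carbonyl carbon C4, which makes the other end an enol ester. In both reactions N3-C4 forms and O9-C4 breaks. Along the chain, N3-C2 drops to a single bond, C2-C7 rises to a double bond, C7-C5 drops to a single bond, and C5-O9 rises to a double bond. The one changed group sits on C7: a nitro group, attached through its nitrogen, in the nitro member, and a chlorine atom in the chloro member. C7 is the middle atom of the chain. It neither makes nor breaks a bond itself; C2 links it to N3, and C5 links it to O9. Both products are amides: N3 holds the methyl group, the acetyl group and C2, C2 is double-bonded to C7, and C7 carries the varied group and C5, now an aldehyde carbon.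

Gaps of 1.0 kcal/mol or less are left uncalled; for either member a barrier is the height above the reactant at its lowest located minimum; each structure is optimised at B3LYP-D3(BJ)/def2-SVP, and the harmonic frequencies are computed on it at the same level; all barriers here come from one level, B3LYP-D3(BJ)/def2-SVP, in the gas phase; for the free energies every molecule counts as an ideal gas at 1 atm and 298.15 K.

In electronic energy the calculation gives 5.0 kcal/mol for the nitro member and 12.4 kcal/mol for the chloro member, a gap of 7.4 kcal/mol with the nitro member as the lower.

The barriers in free energy are 6.4 kcal/mol for the nitro member and 14.3 kcal/mol for the chloro member: the two lie 7.9 kcal/mol apart, and the nitro member has the lower barrier.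

From electronic energy to free energy the nitro member's barrier moves by +1.4 kcal/mol and the chloro member's by +1.9 kcal/mol; the chloro member's barrier less the nitro member's makes a gap of +7.4 kcal/mol before the change and of +7.9 kcal/mol after, a move of 0.5 kcal/mol.

Over 171 counted pairs, made of 150 reactions of this class, the sizes of the moves have these medians: 2.2 kcal/mol for a barrier, 0.4 kcal/mol for a gap; for eight of ten gaps the move is 1.0 kcal/mol or less; counted over the 104 pairs whose gap is called in electronic energy: the same order in free energy in 93, the other order in none, too close to call in 11; the count takes in this pair too.

With a further pair of the class in view, the gap in electronic energy carries over to free energy as it is, within 1.0 kcal/mol in eight cases of ten; a barrier by itself moves by 2.2 kcal/mol in the median, at least twice as far as a gap (0.4 kcal/mol); these numbers are on the change of the kind of energy alone, not on how true the harmonic treatment is.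

The gap of this pair moves by 0.5 kcal/mol, which lies within the 1.0 kcal/mol that covers eight cases of ten; the order of the two holds, with the nitro member the lower in electronic energy as in free energy.

How often such an estimate holds was counted on some computed cases of the class; for further cases it may hold less often.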